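Which bonds have to be made and which broken in `FC(F)(F)[C:3](C(F)(F)F)=[O+:1][O-:8].CC[OH:7]>>CC[O:7][C:3](C(F)(F)F)(C(F)(F)F)[O:1][OH:8]`? C3-O7 forms, O8-H7 forms, and O7-H7 breaks. The step drawn here, read from left to right, is an addition of the O-H bond of a single water or alcohol molecule across a carbonyl oxide, computed in the gas phase. Look at the left side with me. What is `[O-:8][O+:1]=[C:3](C(F)(F)F)C(F)(F)F`? It is the carbonyl oxide: C3 carries two trifluoromethyl groups and a double bond to O1, and O1 is bonded to the terminal oxygen O8. You can read the formal charges straight off the drawing: plus on O1, minus on O8. And the partner, `CC[OH:7]`? That is ethanol, whose oxygen O7 bears H7 and an ethyl group. Now turn to the right side. What is `CC[O:7][C:3]([O:1][OH:8])(C(F)(F)F)C(F)(F)F`? You are looking at one molecule, a hydroperoxide. How many oxygens does C3 carry there? Two, O1 and O7, and with the two trifluoromethyl carbons that gives C3 four single bonds. C3-O1 drops to a single bond, and the formal charges are gone. H7 passes from O7 to O8, where it completes a terminal hydroperoxy group. O7 is now an ether oxygen, bonded to the ethyl group and to C3. Electronic energies in the gas phase are used throughout; one set of geometries, optimised at B3LYP-D3(BJ)/def2-SVP, serves both levels; a reaction energy is the difference between the separate, relaxed molecules of the two sides. This step's reaction energy is -66.0 kcal/mol at M06-2X/def2-TZVP and -63.1 kcal/mol at ωB97M-V/def2-TZVP: the reaction energy shifts by +2.9 kcal/mol. Within the class, over 124 counted steps, shifts run from +0.6 kcal/mol to +2.2 kcal/mol in eight cases of ten, with a median of +1.6 kcal/mol; this step is among those counted and lies over that span. On a further step of the class, add 1.6 kcal/mol to the value at M06-2X/def2-TZVP, and the result estimates that step's reaction energy at ωB97M-V/def2-TZVP, give or take 1.0 kcal/mol, as far as that span reaches from the median; what the margin covers is the shift's spread among the counted steps, not the error of either level; a margin of more than half the median (1.0 kcal/mol on 1.6 kcal/mol) leaves the sign of the shift settled in eight cases of ten and its size open between +0.6 kcal/mol and +2.2 kcal/mol: what carries over is which way, not how far. This step by the rule: -66.0 kcal/mol plus 1.6 kcal/mol comes to -64.4 kcal/mol; the calculation at ωB97M-V/def2-TZVP has -63.1 kcal/mol; the two values lie 1.3 kcal/mol apart, outside the margin; taken over unchanged, the value at M06-2X/def2-TZVP would lie 2.9 kcal/mol from the one at ωB97M-V/def2-TZVP.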